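`c1ccc(-[c:10]2[n:9][n:4][cH:8][n:5][n:2]2)nc1.C[C:1]#[CH:3]`

What moves along with the barrier when all we change is the group on C10? Let us put one member on the board, the 2-pyridyl one: `c1ccc(-[c:10]2[n:9][n:4][cH:8][n:5][n:2]2)nc1.C[C:1]#[CH:3]>>C[C:1]1=[CH:3][C@@:10]2(c3ccccn3)[N:9]=[N:4][C@@H:8]1[N:5]=[N:2]2`. The ring that reacts in `c1ccc(-[c:10]2[n:9][n:4][cH:8][n:5][n:2]2)nc1` holds four nitrogens and two carbons, and those two carbons, C10 and C8, face each other across it. The partner in every member is `[CH:3]#[C:1]C`, with C3 carrying the hydrogen and C1 the methyl group. Two bonds form: C10-C3 and C8-C1. A bridge of two carbons now spans the ring, and the drawn product keeps a double bond between C3 and C1. Within the reacting ring, C10-N2, C10-N9, N5-C8 and N4-C8 each drop to a single bond, while N2-N5 and N9-N4 each rise to a double bond.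

What differs from member to member? Only the group on C10, and C10 is itself one of the two carbons that take a new bond, so the change sits directly on a reacting atom. C8 keeps its hydrogen throughout. Let us sort the groups by the atom that ties them to C10. Five members attach through a saturated carbon. In the ethyl, isobutyl, hydroxymethyl and (methoxycarbonyl)methyl members that carbon is a methylene; the hydroxymethyl member bears its oxygen there and the (methoxycarbonyl)methyl member its ester group. In the tert-butyl member, `CC(C)(C)[c:10]1[n:9][n:4][cH:8][n:5][n:2]1`, that carbon bears three methyl groups. The 2-pyridyl member attaches through a ring carbon. That leaves two members with another element on C10: oxygen in the isopropoxy member, `CC(C)Oc1nncnn1`, and bromine in the bromo member, `Brc1nncnn1`.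

How high is the climb in each? For all that comes now, energies are given in electronic energy at ωB97M-V/def2-TZVP//B3LYP-D3(BJ)/def2-SVP in the gas phase and a barrier is counted from the separated molecules, unless something else is named. The lowest barriers in electronic energy above the separated molecules at ωB97M-V/def2-TZVP//B3LYP-D3(BJ)/def2-SVP in the gas phase in the series are about the same: 14.9 kcal/mol for the hydroxymethyl member and 15.2 kcal/mol for the 2-pyridyl member. Next to that, the highest barrier in electronic energy above the separated molecules at ωB97M-V/def2-TZVP//B3LYP-D3(BJ)/def2-SVP in the gas phase in the series is 19.9 kcal/mol, for the isopropoxy member. The series spans a range of 5.0 kcal/mol between the lowest and the highest value of the barrier in electronic energy above the separated molecules at ωB97M-V/def2-TZVP//B3LYP-D3(BJ)/def2-SVP in the gas phase in the series. For the ester group on its methylene we have a barrier of 16.5 kcal/mol in electronic energy above the separated molecules at ωB97M-V/def2-TZVP//B3LYP-D3(BJ)/def2-SVP in the gas phase for the (methoxycarbonyl)methyl member. Four members are left, and we set them side by side in two pairs. The barrier in electronic energy above the separated molecules at ωB97M-V/def2-TZVP//B3LYP-D3(BJ)/def2-SVP in the gas phase for the bromo member, 17.0 kcal/mol, and that for the ethyl member, 17.5 kcal/mol, are about the same. The barrier in electronic energy above the separated molecules at ωB97M-V/def2-TZVP//B3LYP-D3(BJ)/def2-SVP in the gas phase for the isobutyl member, 18.1 kcal/mol, and that for the tert-butyl member, 17.9 kcal/mol, are about the same.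

Now let us look at the saddle point itself. For this part of the board, bond orders are Wiberg bond orders in the IAO basis and charges are IAO charges, at B3LYP-D3(BJ)/def2-SVP. The transition state is early in all eight members. How evenly do the two new bonds grow? At the transition state of the isopropoxy member, C10-C3 and C8-C1 are about equally far along, with a synchronicity of 1.00 at the transition state of the isopropoxy member. The hydroxymethyl member has a synchronicity of 0.91 at the transition state of the hydroxymethyl member, and on average the two forming bonds stand at 31% of their change in bond order at the transition state of the hydroxymethyl member.

We have one distance to compare across all eight, and we take the bond that forms at C8, the carbon that stays the same in every member. The optimised structures have C8-C1 at 2.14 Å at the transition state of the isopropoxy member, C8-C1 at 2.19 Å at the transition state of the 2-pyridyl member and C8-C1 at 2.19 Å at the transition state of the bromo member. Then come C8-C1 at 2.20 Å at the transition state of the (methoxycarbonyl)methyl member, C8-C1 at 2.21 Å at the transition state of the isobutyl member and C8-C1 at 2.21 Å at the transition state of the tert-butyl member. The remaining two have C8-C1 at 2.23 Å at the transition state of the ethyl member and C8-C1 at 2.24 Å at the transition state of the hydroxymethyl member. Does the C8-C1 distance go along with the barrier?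

Among the eight members, in nine of the ten pairs that differ in both, the lower barrier in electronic energy above the separated molecules at ωB97M-V/def2-TZVP//B3LYP-D3(BJ)/def2-SVP in the gas phase goes with the longer C8-C1 distance at the transition state, in the other one with the shorter; in ten further pairs the barrier differs though that distance does not.

Now the charge on C10, the atom that carries the group. In rising order of the charge on C10 at the transition state: the bromo member, 0.11 e; the 2-pyridyl member, 0.18 e, and the hydroxymethyl member, 0.18 e, and the tert-butyl member, 0.19 e, and the (methoxycarbonyl)methyl member, 0.20 e, and the ethyl member, 0.20 e, and the isobutyl member, 0.20 e, about the same; the isopropoxy member, 0.37 e. Does the charge on C10 go along with the barrier?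

Among the eight members, in eight of the ten pairs that differ in both, the lower barrier in electronic energy above the separated molecules at ωB97M-V/def2-TZVP//B3LYP-D3(BJ)/def2-SVP in the gas phase goes with the less positive charge on C10 at the transition state, in the other two with the more positive; in ten further pairs the barrier differs though that charge does not.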